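`Br[C:3]([CH:5]=[CH2:8])=[CH2:2].COC(=O)[CH:1]=[O:4]`

Look at the ring of atoms in which the bonds change: C1, O4, C2, C3, C5 and C8, six reacting atoms closed into a ring at the saddle point, whose shape is endo. Where do these atoms come from? Four of them belong to the diene `C=CC(=C)Br`, written with labels as `Br[C:3]([CH:5]=[CH2:8])=[CH2:2]`. The bromine stands on C3, and the two methylene ends are C2 and C8. The other two atoms, C1 and O4, are the aldehyde group of `COC(=O)C=O`, with labels `COC(=O)[CH:1]=[O:4]`, and the ester group stands on C1.

Now read the whole step, `Br[C:3]([CH:5]=[CH2:8])=[CH2:2].COC(=O)[CH:1]=[O:4]>>COC(=O)[C@@H:1]1[CH2:8][CH:5]=[C:3](Br)[CH2:2][O:4]1`. Which bonds are new? C8-C1 forms, and C2-O4 forms. Inside the diene, C8-C5 drops to a single bond and C3-C2 drops to a single bond, while C5-C3 rises to a double bond. In the aldehyde, C1-O4 drops to a single bond. The product `COC(=O)[C@@H:1]1[CH2:8][CH:5]=[C:3](Br)[CH2:2][O:4]1` keeps the bromine on C3 and the ester group on C1.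

You now have the step, and you want a number for it. The saddle point and the minima on both sides were optimised at B3LYP-D3(BJ)/def2-SVP, and the two other levels are single points on those structures. How high is the barrier at each of the three levels? What does each level give for the energy of the reaction? And by how much does each of the other two levels differ from the geometry's own?

One convention before any energy: unless something else is named, an energy here is an electronic energy at B3LYP-D3(BJ)/def2-SVP in the gas phase, and a barrier is counted from the separated molecules.

The barriers come first, and you can take them in one breath: on the geometries optimised at B3LYP-D3(BJ)/def2-SVP, the saddle point's and those of the minima on both sides, the barrier in electronic energy above the separated molecules in the gas phase comes to 13.0 kcal/mol at B3LYP-D3(BJ)/def2-SVP, 15.3 kcal/mol at M06-2X/6-31G(d) and 13.8 kcal/mol at PBE0-D3(BJ)/def2-TZVP.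

Next, the reaction energies. With the geometry's own level the step has a reaction energy of -33.6 kcal/mol in electronic energy between the separate, relaxed molecules of the two sides at B3LYP-D3(BJ)/def2-SVP in the gas phase. The second level yields a reaction energy of -39.8 kcal/mol in electronic energy between the separate, relaxed molecules of the two sides at M06-2X/6-31G(d)//B3LYP-D3(BJ)/def2-SVP in the gas phase. The third level yields a reaction energy of -36.7 kcal/mol in electronic energy between the separate, relaxed molecules of the two sides at PBE0-D3(BJ)/def2-TZVP//B3LYP-D3(BJ)/def2-SVP in the gas phase.

What remains are the shifts of the barrier against the geometry's own level, in the same order. For the second level, going from B3LYP-D3(BJ)/def2-SVP to M06-2X/6-31G(d)//B3LYP-D3(BJ)/def2-SVP, in electronic energy in the gas phase, raises the barrier, counted from the separated molecules, by 2.3 kcal/mol. For the third level, going from B3LYP-D3(BJ)/def2-SVP to PBE0-D3(BJ)/def2-TZVP//B3LYP-D3(BJ)/def2-SVP, in electronic energy in the gas phase, moves the barrier, counted from the separated molecules, by 0.8 kcal/mol, which counts as about the same.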